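Read the groups at the reacting atoms straight off the drawing: `[BH3-:7][NH3+:4].COC/[CH:1]=[N:6]/c1ccccc1>>[BH2:7][NH2:4].COC[CH2:1][NH:6]c1ccccc1`. As drawn, from left to right, this step is a transfer of two hydrogens from an amine borane to an imine. The amine borane on the left is one boron joined to one nitrogen, with a formal minus charge on B7 and a formal plus charge on N4. The two hydrogens that take part are H7 on B7 and H4 on N4. The imine has its carbon-nitrogen double bond at C1-N6. A phenyl ring sits on N6, and a methoxymethyl group sits on C1, with its ether oxygen one carbon removed from C1. As drawn, N6 carries no hydrogen on the left, and C1 carries one. On the product side, H4-N6 and H7-C1 are the two new bonds, and H4-N4 and B7-H7 are the two that are lost. C1-N6 drops to a single bond. One product is a secondary amine in which C1 has become a methylene carbon, part of a methoxyethyl chain on N6. The other product is aminoborane, the boron-nitrogen pair short of H4 and H7, with the formal charges on B7 and N4 gone from the drawing. H4 sits on nitrogen on both sides, on N4 and then on N6, whereas H7 sits on boron on the left and on carbon on the right. The class is one in which two molecules become two others; the two reaction energies told here are taken between the separate, relaxed molecules of the two sides, as the product side's energy less the reactant side's; a single level serves throughout, B3LYP-D3(BJ)/def2-SVP in the gas phase, for geometries and harmonic frequencies too. In electronic energy the reaction energy is -33.8 kcal/mol, with zero-point energy -31.9 kcal/mol: this step's correction comes to +1.9 kcal/mol. The correction is a change in zero-point energy, the energy that every vibration keeps even at absolute zero: the product side's less the reactant side's. Leaving the class aside and counting all 2,071 computed steps in which two molecules become two others, none larger than 23 non-hydrogen atoms, +1.2 kcal/mol is the median correction, and from -0.2 kcal/mol to +1.8 kcal/mol lie four in five; where no class is known, add 1.2 kcal/mol to the electronic reaction energy and keep a margin of 1.4 kcal/mol. A step run backwards has the opposite correction, though, so that estimate holds only for steps like those counted. In this class by itself 127 steps are counted: a median correction of +1.7 kcal/mol, with four in five from +1.3 kcal/mol to +2.1 kcal/mol; this step's own correction lies inside that range. On a further step of the class the estimate of the reaction energy with zero-point energy is its electronic reaction energy plus 1.7 kcal/mol, give or take 0.4 kcal/mol, as far as that range reaches from the median; it is the correction's spread that the margin measures: how accurate the reaction energy is at this level is another matter. For this step the coarser estimate is -32.6 kcal/mol, the computed value -31.9 kcal/mol: 0.7 kcal/mol away, inside the coarser rule's margin of 1.4 kcal/mol. The class's rule, worked likewise: -33.8 kcal/mol plus 1.7 kcal/mol gives -32.1 kcal/mol, 0.2 kcal/mol from the computed -31.9 kcal/mol, inside the class's margin of 0.4 kcal/mol; here the class's rule comes nearer.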